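`N#C[C:8]1=[C:9](C#N)[C@@H:2]2[CH2:6][CH2:5][C@H:1]1[CH:3]=[C:11]2c1ccccc1Cl`

Read the drawing first. C1 and C2 are the two bridgehead carbons, and a two-carbon bridge of C5 and C6 joins them. C2 has C9 beside it, which bears a cyano group, and C11, which bears the chlorophenyl group. C1 has C8 beside it, which bears the second cyano group, and C3, which bears only hydrogen. C8 and C9 are joined by a double bond, as are C3 and C11. The step as drawn is `N#C[C:8]1=[C:9](C#N)[C@@H:2]2[CH2:6][CH2:5][C@H:1]1[CH:3]=[C:11]2c1ccccc1Cl>>N#C[c:8]1[c:9](C#N)[cH:2][c:11](-c2ccccc2Cl)[cH:3][cH:1]1.[CH2:6]=[CH2:5]`. The step drawn here, read from left to right, is a retro-Diels-Alder loss of an alkene from a bicyclooctadiene to an arene. C2-C6 and C1-C5 break, C5 and C6 leave as ethylene, and what remains is a benzene ring with two cyano groups and the chlorophenyl group on it.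

From these structures one would expect both bonds to stretch in a single transition state, with one stage and no intermediate. The forecaster reasoned that the two bonds would have to lengthen before the new ring brought any gain. It thought that the stabilized product would not pull the saddle all the way toward the products, mistaking the direction of the pull, which by the Hammond postulate is toward the reactant, and it judged the transition state to be central. The forecaster mistakenly reasoned that partial radical character at the bridgeheads would be better stabilized at C2 (it is a radical at C1 that can spread onto the aryl-bearing C11), and on that premise it expected C2-C6 to run slightly ahead of C1-C5. The forecaster reasoned that the barrier would be paid for in bond stretching, and it expected the cyano groups and the aryl group to lower it somewhat.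

Now the path itself. Barriers are counted from the minimum at the reactant end of the path; unless something else is named they are given in electronic energy, in the gas phase, at B3LYP-D3(BJ)/def2-SVP. Bond orders are Wiberg bond orders in the IAO basis. Take C2-C6 and C1-C5: 2% into the stretch of the path in which the bonds change, the electronic energy at B3LYP-D3(BJ)/def2-SVP in the gas phase stands at 6.3 kcal/mol above the minimum at the reactant end of the path; C2-C6 is 1.67 Å long (bond order 0.90), C1-C5 is 1.69 Å long (0.89).

Where does the transition state lie on this path? The transition state comes at 45% of the stretch of the path in which the bonds change. The blind forecast that the transition state would be central holds: judged by how far the bond changes have come at the transition state, 52% on average (under 40% early, over 60% late), the transition state is central; the per cent of the stretch says where it lies on the way, which is another measure. The calculation puts the climb to this point at a barrier in electronic energy above the minimum at the reactant end of the path at ωB97M-V/def2-TZVP//B3LYP-D3(BJ)/def2-SVP in the gas phase that comes to 35.7 kcal/mol. The path's own energies give a barrier in electronic energy above the minimum at the reactant end of the path at B3LYP-D3(BJ)/def2-SVP in the gas phase that comes to 29.7 kcal/mol. The blind forecast of 37.0 kcal/mol for the barrier in electronic energy above the minimum at the reactant end of the path at B3LYP-D3(BJ)/def2-SVP in the gas phase came out 7.3 kcal/mol too high.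

Do C2-C6 and C1-C5 change together or one after the other? The blind forecast that C2-C6 would change before C1-C5 along the path does not hold: along the path C1-C5 and C2-C6 change together. C2-C6 reaches half of its change at 45% of the stretch of the path in which the bonds change, and C1-C5 reaches half of its change at 44% of that stretch. On the shape of the path, the blind forecast that the path would run in one stage holds: along the path the bonds change in one stage.

Look again at C2-C6 and C1-C5: 72% into the stretch of the path in which the bonds change, the electronic energy at B3LYP-D3(BJ)/def2-SVP in the gas phase stands at 22.1 kcal/mol above the minimum at the reactant end of the path; C2-C6 is 2.37 Å long (bond order 0.17), C1-C5 is 2.38 Å long (0.16). At 72% of that stretch the path is not yet at its end: the energy there lies 23.3 kcal/mol above the minimum at the product end of the path. The calculation gives a reaction energy in electronic energy between the minima at the two ends of the path at B3LYP-D3(BJ)/def2-SVP in the gas phase that comes to -1.2 kcal/mol. With the geometries unchanged, a better level, ωB97M-V/def2-TZVP, gives this step a reaction energy of +2.6 kcal/mol. Whether the step is uphill or downhill therefore depends on the level.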